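Look first at what is attached to the reacting atoms in `COC[C:2](C(OC)OC)=[O+:3][BH3-:8]>>COC[C@@H:2](C(OC)OC)[O:3][BH2:8]`. C2 is the carbonyl carbon, and it carries a methoxymethyl group and a dimethoxymethyl group. Both carbons next to C2 therefore bear ether oxygen, one methoxy group on the first and two on the second. O3 is double-bonded to C2 and has a formal plus charge. B8 is bound to O3, has a formal minus charge and holds three hydrogens, among them H8. Reading across the arrow, the H8-C2 bond forms, the B8-H8 bond breaks and C2-O3 drops to a single bond.

The step drawn here, read from left to right, is a hydride shift from boron to carbon in the Lewis adduct of a borane and a carbonyl compound.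

The forecaster reasoned that the formal plus charge would leave C2 strongly electrophilic. It reasoned that the ether oxygens would pull on C2 and lower the barrier, while the size of those groups would undo a little of that. The forecaster expected a low barrier because the hydrogen would already be held close to C2 and the adduct would already lean toward the product. For the overall energy, the forecaster argued that a full boron-oxygen bond would be gained and the charge separation erased. It expected a strongly downhill step, held back somewhat by the alkyl substitution on C2 and the oxygen-boron bonding already present in the adduct. It also thought the ether oxygens could lean toward boron in the product and add some stabilisation.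

How high is the climb from the adduct? Energies are given in electronic energy at ωB97M-V/def2-TZVP//B3LYP-D3(BJ)/def2-SVP in the gas phase and a barrier is counted from the reactant at its lowest located minimum, unless something else is named. The calculation gives a barrier of 13.3 kcal/mol at ωB97M-V/def2-TZVP//B3LYP-D3(BJ)/def2-SVP in the gas phase, in electronic energy, above the reactant at its lowest located minimum. The blind forecast of 9.0 kcal/mol for the barrier in electronic energy above the reactant at its lowest located minimum at ωB97M-V/def2-TZVP//B3LYP-D3(BJ)/def2-SVP in the gas phase came out 4.3 kcal/mol too low.

Other kinds of energy give other figures for this same saddle point. The first step away from the bare number is a barrier of 12.2 kcal/mol at ωB97M-V/def2-TZVP//B3LYP-D3(BJ)/def2-SVP in the gas phase, in electronic energy with zero-point energy, above the reactant at its lowest located minimum. Next comes a barrier of 12.2 kcal/mol at ωB97M-V/def2-TZVP//B3LYP-D3(BJ)/def2-SVP in the gas phase, in enthalpy, above the reactant at its lowest located minimum. The free energy of activation is the gap in free energy between the reactant and the saddle point, the quantity that fixes the rate of a step. Its first form is a barrier of 12.1 kcal/mol at ωB97M-V/def2-TZVP//B3LYP-D3(BJ)/def2-SVP in the gas phase, in free energy (harmonic, 1 atm), above the reactant at its lowest located minimum, and its second is a barrier of 12.1 kcal/mol at ωB97M-V/def2-TZVP//B3LYP-D3(BJ)/def2-SVP in the gas phase, in free energy (harmonic, 1 M), above the reactant at its lowest located minimum. Treating the low modes apart brings a barrier of 12.3 kcal/mol at ωB97M-V/def2-TZVP//B3LYP-D3(BJ)/def2-SVP in the gas phase, in free energy (low modes after Grimme, 1 atm), above the reactant at its lowest located minimum, and the final variant is a barrier of 12.3 kcal/mol at ωB97M-V/def2-TZVP//B3LYP-D3(BJ)/def2-SVP in the gas phase, in free energy (low modes after Grimme, 1 M), above the reactant at its lowest located minimum.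

Now keep the geometries and change the method. On the geometries optimised at B3LYP-D3(BJ)/def2-SVP, the saddle point's and those of the minima on both sides, the barrier in electronic energy above the reactant at its lowest located minimum in the gas phase comes to 14.7 kcal/mol at B3LYP-D3(BJ)/def2-SVP, 13.9 kcal/mol at B3LYP-D3(BJ)/6-31G(d), 14.2 kcal/mol at PBE0-D3(BJ)/def2-TZVP, 12.9 kcal/mol at ωB97X-D/6-311+G(d,p) and 13.3 kcal/mol at ωB97M-V/def2-TZVP. Taking these one at a time, going from B3LYP-D3(BJ)/def2-SVP to B3LYP-D3(BJ)/6-31G(d)//B3LYP-D3(BJ)/def2-SVP, in electronic energy in the gas phase, moves the barrier, counted from the reactant at its lowest located minimum, by 0.8 kcal/mol: the two values count as about the same. Likewise, going from B3LYP-D3(BJ)/def2-SVP to PBE0-D3(BJ)/def2-TZVP//B3LYP-D3(BJ)/def2-SVP, in electronic energy in the gas phase, moves the barrier, counted from the reactant at its lowest located minimum, by 0.5 kcal/mol: the two values count as about the same. Finally, going from B3LYP-D3(BJ)/def2-SVP to ωB97X-D/6-311+G(d,p)//B3LYP-D3(BJ)/def2-SVP, in electronic energy in the gas phase, lowers the barrier, counted from the reactant at its lowest located minimum, by 1.8 kcal/mol.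

Beyond the saddle point the path descends to the product. The step has a -41.1 kcal/mol reaction energy at ωB97M-V/def2-TZVP//B3LYP-D3(BJ)/def2-SVP in the gas phase, in electronic energy, between the reactant and the product, each at its lowest located minimum. The blind forecast of -32.0 kcal/mol for the reaction energy in electronic energy between the reactant and the product, each at its lowest located minimum at ωB97M-V/def2-TZVP//B3LYP-D3(BJ)/def2-SVP in the gas phase came out 9.1 kcal/mol too high. The path spans a -37.9 kcal/mol reaction energy at ωB97M-V/def2-TZVP//B3LYP-D3(BJ)/def2-SVP in the gas phase, in electronic energy, between the minima at the two ends of the path. The geometry's own method has a -37.1 kcal/mol reaction energy at B3LYP-D3(BJ)/def2-SVP in the gas phase, in electronic energy, between the minima at the two ends of the path.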